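`O=c1o[cH:3][cH:7][cH:6][c:8]1C(F)(F)F.[CH:2]#[CH:4]>>O=C1O[C@H:3]2[CH:7]=[CH:6][C@:8]1(C(F)(F)F)[CH:2]=[CH:4]2`

`O=c1o[cH:3][cH:7][cH:6][c:8]1C(F)(F)F.C1CC1[C:4]#[CH:2]>>O=C1O[C@H:3]2[CH:7]=[CH:6][C@:8]1(C(F)(F)F)[CH:2]=[C:4]2C1CC1`

Read from left to right, both reactions drawn here are of one class: each is a Diels-Alder reaction of a 2-pyrone with an alkyne.

Same in both: the pyrone partner and the pair of new bonds. The pyrone is a six-membered ring of five carbons and one oxygen, with a carbonyl group as part of the ring, right next to the ring oxygen. Atom by atom: the carbonyl carbon sits between the ring oxygen and C8, C3 is the ring carbon on the far side of that oxygen, and the chain C3, C7, C6, C8 is the diene. C8 carries a trifluoromethyl group.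

The alkyne adds across the ends of that diene: C8-C2 forms and C3-C4 forms. No bond breaks as drawn. C6-C7 rises to a double bond, C8-C6 and C7-C3 each drop to a single bond, and C2-C4 drops to a double bond.

The hydrogen member uses acetylene, so C2 and C4 each carry a hydrogen. The cyclopropyl member has a cyclopropyl group on C4 in place of that hydrogen, and C2 keeps its own. That is the one change, and it sits directly on C4, an atom that gains a bond.

Each product is a bridged bicycle with C3 and C8 as bridgeheads. Three bridges link them: C7 and C6, C2 and C4, and the lactone's ring oxygen and carbonyl carbon. The trifluoromethyl group stays on C8. The cyclopropyl member's product has its cyclopropyl group on the alkene carbon C4.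

Which barrier is the lower is said only for gaps over 1.0 kcal/mol; the geometries come from B3LYP-D3(BJ)/def2-SVP for both levels; electronic energy and the gas phase apply to every barrier here; both members' barriers are counted from the separated molecules.

The hydrogen member comes to a barrier of 25.2 kcal/mol at B3LYP/def2-SVP, the cyclopropyl member to one of 27.7 kcal/mol; the gap is 2.5 kcal/mol, and the lower barrier is the hydrogen member's.

For the hydrogen member the barrier at B3LYP-D3(BJ)/def2-SVP is 17.9 kcal/mol, for the cyclopropyl member it is 18.2 kcal/mol; at 0.3 kcal/mol apart the two are too close to call.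

Between B3LYP/def2-SVP and B3LYP-D3(BJ)/def2-SVP the two barriers move by -7.3 kcal/mol (the hydrogen member) and -9.5 kcal/mol (the cyclopropyl member); the cyclopropyl member's barrier less the hydrogen member's makes a gap of +2.5 kcal/mol before the change and of +0.3 kcal/mol after, a move of 2.2 kcal/mol.

Taking the counted pairs of the class together, 533 pairs of 315 reactions, a single barrier moves by a median of 9.3 kcal/mol, the gap of a pair by a median of 0.9 kcal/mol, signs left aside; eight of ten gaps stay within 2.0 kcal/mol; of the 329 pairs whose gap is called at B3LYP/def2-SVP, the order at B3LYP-D3(BJ)/def2-SVP is the same in 238, the reverse in 6 and too close to call in 85; the count takes in this pair too.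

With a further pair of the class in view, the gap at B3LYP/def2-SVP stands for the gap at B3LYP-D3(BJ)/def2-SVP, give or take 2.0 kcal/mol in eight cases of ten; a single barrier is another matter: its median move, 9.3 kcal/mol, is at least twice the gap's, 0.9 kcal/mol; how true either level is lies outside these numbers.

The gap of this pair moves by 2.2 kcal/mol, which lies beyond the 2.0 kcal/mol that covers eight cases of ten; the pair's order, called at B3LYP/def2-SVP, comes too close to call at B3LYP-D3(BJ)/def2-SVP.

How often such an estimate holds was counted on some computed cases of the class; for further cases it may hold less often.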